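`[CH3:9][c:2]1[c:3](-[c:8]2[o:6]c3c(ccc(c3)O)[c:7]2-[c:5]2ccc(O)cc2O)[cH:4]ccc1`

Groups on both sides of the C3-C8 bond govern the motion in this molecule: `[CH3:9][c:2]1[c:3](-[c:8]2[o:6]c3c(ccc(c3)O)[c:7]2-[c:5]2ccc(O)cc2O)[cH:4]ccc1`. Of the four atoms beside the axis, C7 bears an aryl ring, O6 is bare, C2 bears a methyl group and C4 bears a hydrogen. The methyl-bearing ring is joined through C3 to C8 of the benzofuran, and the dihydroxyphenyl ring is attached through C5 to C7. The motion is a rotation about the bond that joins two aromatic rings, by way of the flat form. In the flat form C2 lines up with O6, and C4 with C7. A neural network potential named OrbMol v2 gave the energies and structures.

The forecast, made from the drawing alone, took the methyl group beside O6 as the kinder arrangement, since the oxygen holds no hydrogen and the furan ring splays its outer bonds apart. The forecaster judged H4, pressed towards C7 and the ipso carbon C5, to be the more serious contact. That contact appeared open to relief, as the neighbouring aryl ring could turn towards perpendicular and present its face, while the substituents on C7 and C8 could bend apart. Conjugation between the methyl-bearing ring and the electron-rich furan was credited with a small stabilising effect in the flat form, offsetting part of the strain. Against this, the forecaster supposed that the start enjoyed face-to-face attraction between the aryl rings, and perhaps a hydroxyl group leaning towards the pi cloud of the methyl-bearing ring, both lost on flattening. A moderate barrier was therefore forecast, well below that of the opposite flat form, where the methyl group meets the neighbouring aryl ring. The ortho methyl group and the adjacent aryl ring together were thought to hold the start strongly twisted.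

The calculation followed the turn from the start to the end by way of the saddle point. The potential approximates ωB97M-V with def2-TZVPD. At the saddle point the twist of one ring against the other comes to 3°; it is about 50° at the start and about 50° at the end. The guess for the twist at the start, 54°, lay about 4° too wide. The torsion C2-C3-C8-C7 measures 177° at the saddle. Where C2 passes O6, the nearest approach is H9···O6 at 2.46 Å. At the transition state, where C4 meets C7, H4···C5 is down to 2.34 Å. C7-C5 turns as well on the way. Only this passage was computed, not the one that brings C2 past C7. C3-C8 keeps the value 1.47 Å from start to end. The angle C4-C3-C8 is 118° at all three points. Numbers mean gas-phase electronic energy, measured from the first minimum, if nothing else is said. The turn has a barrier of 4.0 kcal/mol in electronic energy. The path started from a single initial conformer. On the barrier in electronic energy the forecaster gave 5.5 kcal/mol, which is 1.5 kcal/mol too high. Thermal terms give 5.0 kcal/mol as the free energy of activation at 298 K (low modes after Grimme). End minus start is 0.2 kcal/mol in electronic energy, too little to call one the lower. The free energy of the step at 298 K comes to 0.2 kcal/mol.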